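The nitrile sulfide `N#Cc1ccc([C:2]#[N+:8][S-:5])cc1` carries a para-cyanophenyl group on C2, and the drawing places a formal plus charge on N8 and a formal minus charge on S5. The alkyne `C[C:4]#[C:1]Br` has a methyl group on C4 and a bromine atom on C1, and these two carbons are joined by a triple bond. The nitrile sulfide holds two carbon-nitrogen triple bonds, and only C2-N8 belongs to the reaction; the cyano group in the para position stays as drawn in the product `C[c:4]1[c:2](-c2ccc(C#N)cc2)[n:8][s:5][c:1]1Br`. That product is a five-membered ring with no formal charges. Walking round it from sulfur gives S5, N8, C2, C4, C1 and back to S5. Each substituent stays on its carbon: the para-cyanophenyl group on C2, the methyl group on C4, the bromine atom on C1. The carbon-bromine bond takes part in no bond change, and the same is true of the methyl group. Two new bonds close the ring. C2-C4 forms between the aryl-bearing carbon and the methyl-bearing carbon, and S5-C1 forms between sulfur and the bromine-bearing carbon. The bromine atom therefore ends up next to sulfur, and the methyl group next to the carbon with the aryl ring. In a Kekulé drawing of the product, C2-N8 and C4-C1 are double bonds, where both are triple in the reactants. The nitrogen-sulfur bond is single in both drawings. How high is the saddle point on the way to this ring? Each number in a solvent rests on single points at the gas-phase geometries, in electronic energy at B3LYP-D3(BJ)/def2-SVP, and is set against the gas phase; the barrier is counted from the complex of the two partners; up to 0.5 kcal/mol counts as about the same. For the closure of the ring, the calculation gives a barrier of 18.4 kcal/mol in the gas phase. With the conductor-like model, acetonitrile raises the barrier by 0.5 kcal/mol; toluene raises it by 0.3 kcal/mol: both count as about the same as in the gas phase. With SMD, acetonitrile raises the barrier by 0.4 kcal/mol; toluene raises it by 0.2 kcal/mol: both count as about the same as in the gas phase. Which of the two continuum models is used, the conductor-like one or SMD, moves the barrier by no more than 0.5 kcal/mol for either solvent. Charges are IAO charges. The labelled atoms are C2, N8 and S5 of the nitrile sulfide and C4 and C1 of the alkyne; at them C2-C4 and S5-C1 form, while C2-N8 and C4-C1 drop in bond order. At the transition state the labelled atoms bear 0.11 e more charge, signs aside, than at the reactant end of the path. Of every 100 steps computed alike whose labelled atoms bear over 0.10 e more charge, signs aside, at the transition state, acetonitrile in the conductor-like model lowers the barrier in 62, leaves it about the same in 21 and raises it in 17: this step is one of the 21 with about the same barrier; in SMD acetonitrile leaves this step's barrier about the same.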